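Question: for the step `C/[CH:1]=[N+:4](/C)[O-:8].C[C:6](C)=[N:9]CC#N>>C[C@H:1]1[N:4](C)[O:8][C:6](C)(C)[N:9]1CC#N`, what barrier and what reaction energy does each level of theory give?

Answer: on the left, C1 carries a methyl group and a hydrogen and is doubly bonded to N4. N4 carries a methyl group and O8, with a formal positive charge on N4 and a formal negative charge on O8. In the partner, C6 carries two methyl groups and is doubly bonded to N9, and N9 carries the cyanomethyl group. Two bonds form, C1-N9 and O8-C6. C1-N4 and N9-C6 each drop to a single bond. The formal charges are gone from the product, where C1, N4, O8, C6 and N9 stand in a ring of five atoms.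

The step drawn here, read from left to right, is a 1,3-dipolar cycloaddition of a nitrone to an imine.

The saddle point is exo, and at it the reacting atoms form a ring of five atoms. This saddle point and the minima on both sides were optimised at B3LYP-D3(BJ)/def2-SVP, and every other level is a single point on those geometries. How far does each other level shift the barrier? What barrier does each level give? Unless something else is named, barriers are counted from the separated molecules and given in electronic energy, in the gas phase, at B3LYP-D3(BJ)/def2-SVP.

Begin with the level that keeps the functional and changes the basis set: from B3LYP-D3(BJ)/def2-SVP to B3LYP-D3(BJ)/def2-TZVP//B3LYP-D3(BJ)/def2-SVP the barrier, counted from the separated molecules, rises by 7.0 kcal/mol; both barriers are in electronic energy in the gas phase.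

The next two levels share one functional and differ in basis set. With the first of them, from B3LYP-D3(BJ)/def2-SVP to M06-2X/6-31G(d)//B3LYP-D3(BJ)/def2-SVP the barrier, counted from the separated molecules, moves by 0.0 kcal/mol: the two values count as about the same; both barriers are in electronic energy in the gas phase. With the second, from B3LYP-D3(BJ)/def2-SVP to M06-2X/6-311+G(d,p)//B3LYP-D3(BJ)/def2-SVP the barrier, counted from the separated molecules, rises by 3.2 kcal/mol; both barriers are in electronic energy in the gas phase.

The last two levels differ from each other in both functional and basis set. With the first of these, from B3LYP-D3(BJ)/def2-SVP to ωB97X-D/def2-SVP//B3LYP-D3(BJ)/def2-SVP the barrier, counted from the separated molecules, rises by 1.4 kcal/mol; both barriers are in electronic energy in the gas phase. With the second, from B3LYP-D3(BJ)/def2-SVP to ωB97M-V/def2-TZVP//B3LYP-D3(BJ)/def2-SVP the barrier, counted from the separated molecules, rises by 4.5 kcal/mol; both barriers are in electronic energy in the gas phase.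

Now the barriers themselves, in the same order. The reference value for the step is a 13.0 kcal/mol barrier in electronic energy above the separated molecules at B3LYP-D3(BJ)/def2-SVP in the gas phase. Beside it stands a 20.0 kcal/mol barrier in electronic energy above the separated molecules at B3LYP-D3(BJ)/def2-TZVP//B3LYP-D3(BJ)/def2-SVP in the gas phase. The next pair consists of a 13.0 kcal/mol barrier in electronic energy above the separated molecules at M06-2X/6-31G(d)//B3LYP-D3(BJ)/def2-SVP in the gas phase and a 16.2 kcal/mol barrier in electronic energy above the separated molecules at M06-2X/6-311+G(d,p)//B3LYP-D3(BJ)/def2-SVP in the gas phase. The last pair consists of a 14.4 kcal/mol barrier in electronic energy above the separated molecules at ωB97X-D/def2-SVP//B3LYP-D3(BJ)/def2-SVP in the gas phase and a 17.5 kcal/mol barrier in electronic energy above the separated molecules at ωB97M-V/def2-TZVP//B3LYP-D3(BJ)/def2-SVP in the gas phase.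

What lies between the two sides of the step? The reference value here is a reaction energy that comes to -21.0 kcal/mol in electronic energy between the separate, relaxed molecules of the two sides at B3LYP-D3(BJ)/def2-SVP in the gas phase. Beside it stands a reaction energy that comes to -11.8 kcal/mol in electronic energy between the separate, relaxed molecules of the two sides at B3LYP-D3(BJ)/def2-TZVP//B3LYP-D3(BJ)/def2-SVP in the gas phase. The next pair consists of a reaction energy that comes to -30.6 kcal/mol in electronic energy between the separate, relaxed molecules of the two sides at M06-2X/6-31G(d)//B3LYP-D3(BJ)/def2-SVP in the gas phase and a reaction energy that comes to -25.0 kcal/mol in electronic energy between the separate, relaxed molecules of the two sides at M06-2X/6-311+G(d,p)//B3LYP-D3(BJ)/def2-SVP in the gas phase. The last pair consists of a reaction energy that comes to -27.8 kcal/mol in electronic energy between the separate, relaxed molecules of the two sides at ωB97X-D/def2-SVP//B3LYP-D3(BJ)/def2-SVP in the gas phase and a reaction energy that comes to -23.6 kcal/mol in electronic energy between the separate, relaxed molecules of the two sides at ωB97M-V/def2-TZVP//B3LYP-D3(BJ)/def2-SVP in the gas phase.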